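Which of these two molecules gives electrons as they join into a ring? Let us put the reaction on the board and read it from left to right: `[CH:9]#[N+:6][S-:4].c1coc([C:5]#[N:3])n1>>c1coc(-[c:5]2[s:4][n:6][cH:9][n:3]2)n1`.

As drawn, from left to right, this step is a 1,3-dipolar cycloaddition of a nitrile sulfide to a nitrile.

Partner A is `[CH:9]#[N+:6][S-:4]`, which bears S4, N6 and C9, and partner B is `[N:3]#[C:5]c1ncco1`, which bears N3 and C5. Partner A is a short chain of three heavy atoms, with a formal positive charge on N6 and a formal negative charge on S4. Partner B is a five-membered ring holding one oxygen and one nitrogen, and it bears a cyano group. That cyano group consists of C5 and N3, and C5 is the atom joined to the ring.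

What has to happen? The labels tell us that two bonds form, C9-N3 and S4-C5, and a new ring closes through them. C9-N6 and N3-C5 are drawn as triple bonds on the left and stand as ring bonds on the right. The oxygen-containing ring stays on C5 throughout, right beside a reacting atom. So we have several things to ask. How far apart are the reacting atoms at the saddle point? How far has each bond come there? And how much energy does the passage take?

We start with the distances. The optimised structure has lengths of 2.22 Å for C9-N3 and 2.57 Å for S4-C5 at the transition state. The finished ring has C9-N3 at 1.36 Å at the product end of the path and S4-C5 at 1.75 Å.

Now, how far along are these bonds? By bond order is meant the Wiberg bond order in the IAO basis, by charge the IAO charge, at B3LYP-D3(BJ)/def2-SVP. The saddle point has C9-N3 with a bond order of 0.23 at the transition state and S4-C5 with a bond order of 0.25, while the drawn triple bonds show C9-N6 with a bond order of 2.33 and N3-C5 with a bond order of 2.56. C9-N3 stands at 18% of its change in bond order, and S4-C5 stands at 21% of its change in bond order. On this measure, the transition state is early. Does anything interrupt the passage along the way? The path has a single stage.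

Back to the electrons, then: which way do they go? Partner A has given up 0.13 e of charge at the transition state, and partner B has taken up 0.13 e of charge at the transition state. Let us look at S4, the negative end as drawn: it carries -0.10 e on S4 at the reactant end of the path and 0.04 e on S4 at the transition state. What do the frontier orbitals say? The gap from the HOMO of partner A to the LUMO of partner B at B3LYP-D3(BJ)/def2-SVP, 4.2 eV, is smaller than the gap from the HOMO of partner B to the LUMO of partner A at B3LYP-D3(BJ)/def2-SVP, 7.1 eV.

That leaves the energies. The level is M06-2X/def2-TZVP//B3LYP-D3(BJ)/def2-SVP in the gas phase and the energies are given in electronic energy, unless something else is named; a barrier is counted from the separated molecules. What does it cost to bend each partner into shape, and what comes back from their contact? The 12.3 kcal/mol of electronic energy to distort partner A, the 6.1 kcal/mol of electronic energy to distort partner B and the electronic interaction energy of -15.5 kcal/mol between them add up to the barrier of 2.9 kcal/mol in electronic energy above the separated molecules at B3LYP-D3(BJ)/def2-SVP in the gas phase.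

How high is the pass itself? The two molecules have to cross a 7.1 kcal/mol barrier in electronic energy above the separated molecules at M06-2X/def2-TZVP//B3LYP-D3(BJ)/def2-SVP in the gas phase.

And where does the step end? It closes with a reaction energy in electronic energy between the separate, relaxed molecules of the two sides at M06-2X/def2-TZVP//B3LYP-D3(BJ)/def2-SVP in the gas phase that comes to -61.1 kcal/mol.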